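Two molecules stand on the left, and the groups at their reacting atoms can be read straight off the drawing: `[F:1][C:4][F:8].CC(C)(C1CC1)[C:7]#[CH:2]>>CC(C)(C1CC1)[C:7]1=[CH:2][C@@:4]1([F:1])[F:8]`. The step drawn here, read from left to right, is an addition of a singlet carbene to an alkyne (a cyclopropene forms).

The carbene is `[F:1][C:4][F:8]`: its carbon, C4, bears the two fluorine atoms F1 and F8 and nothing else. The alkyne, `[CH:2]#[C:7]C(C)(C)C1CC1`, is a terminal one. Its end carbon, C2, bears one hydrogen. Its inner carbon, C7, is bonded to a quaternary carbon, and that carbon carries two methyl groups and a cyclopropyl ring. C4 is the atom that takes up both new bonds: C4-C2 forms and C4-C7 forms, two bonds from one carbon to the two carbons of the alkyne. C2-C7 drops to a double bond. The product has a new three-membered ring of C2, C4 and C7, in which C4 bears both fluorines, C2 bears its hydrogen and C7 bears the quaternary carbon.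

Both barriers count from the separated molecules, at B3LYP-D3(BJ)/def2-SVP in the gas phase, with geometries and harmonic frequencies of that level; in this class two molecules meet at the saddle point. At absolute zero the vibrations still hold energy, the zero-point energy; its change up to the saddle point corrects the electronic barrier. With zero-point energy the barrier of this step reads 6.6 kcal/mol, in electronic energy 6.0 kcal/mol: they differ by the correction, +0.6 kcal/mol. Over 94 counted steps of the class: a median correction of +0.8 kcal/mol, +0.6 kcal/mol to +0.9 kcal/mol for four in five; this step's correction lies at the lower end of that range. With 0.8 kcal/mol added, the electronic barrier met the barrier with zero-point energy within 0.2 kcal/mol in at least four of five counted steps; the same serves for a further step of the class. The rule's answer for this step is 6.8 kcal/mol, the calculated barrier 6.6 kcal/mol; they part by 0.2 kcal/mol: inside the margin.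

How often such an estimate holds was counted on some computed cases of the class; for further cases it may hold less often.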